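What happens when this nitrile sulfide meets this trifluoromethyl alkyne, and how high is the barrier?

Let us begin with what the drawing tells us, and take it slowly: `COC(=O)C[C:5]#[N+:6][S-:1].C[C:8]#[C:3]C(F)(F)F>>COC(=O)C[c:5]1[n:6][s:1][c:3](C(F)(F)F)[c:8]1C`. Look at the left-hand molecule. Its reacting end is a chain of three atoms: C5, N6 and S1. C5 is triply bonded to N6, N6 bears a formal positive charge, and S1, at the tip of the chain, bears a formal negative charge. C5 carries a methylene group, and that methylene group leads on to the methyl ester, so the ester group sits one carbon away from C5.

Now the second molecule. Its triple bond runs between C8 and C3. C8 carries a methyl group and C3 carries the trifluoromethyl group, so the two ends of this alkyne differ.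

Next, the right-hand side. The product, `COC(=O)C[c:5]1[n:6][s:1][c:3](C(F)(F)F)[c:8]1C`, is an isothiazole: a five-membered ring of three carbons, one nitrogen and one sulfur. Walk round it: C5, N6, S1, C3, C8, and back to C5. Two new bonds close that ring. C5-C8 forms between the carbon end of the chain and the alkyne carbon with the methyl group, and S1-C3 forms between the sulfur end and the alkyne carbon with the trifluoromethyl group. C5-N6 and C8-C3, both triple as drawn on the left, become ring bonds on the right. The trifluoromethyl group ends up on the ring carbon next to sulfur, and the ester arm on the ring carbon next to nitrogen, with the methyl group on the carbon between them. No atom leaves and no hydrogen moves, and the ester group and the trifluoromethyl group come through unchanged.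

No structure was relaxed in a solvent: each number there rests on single points at the gas-phase geometries and is set against the gas phase; energies are electronic, at B3LYP-D3(BJ)/def2-SVP, the barrier counted from the complex of the two partners; 0.5 kcal/mol or less counts as about the same. The calculation gives this step a barrier of 19.4 kcal/mol in the gas phase. In acetonitrile the conductor-like model lowers the barrier by 0.6 kcal/mol and SMD leaves it unchanged to the tenth of a kcal/mol: the second counts as about the same as in the gas phase. In toluene the conductor-like model lowers the barrier by 0.3 kcal/mol and SMD raises it by 0.5 kcal/mol: both count as about the same as in the gas phase. In the conductor-like model the barrier comes out about the same in acetonitrile and in toluene: 0.3 kcal/mol apart. By charge is meant the IAO charge. As drawn, the labelled atoms are the carbon C5, the nitrogen N6 and the sulfur S1 of the nitrile sulfide and the alkyne carbons C8 and C3; at them C5-C8 and S1-C3 form, and C5-N6 and C8-C3 go from triple bonds to ring bonds. The labelled atoms bear about as much charge, whatever its sign, at the transition state as at the reactant end of the path. Take 100 steps computed alike whose labelled atoms bear about as much charge, signs aside, at the transition state: acetonitrile in the conductor-like model lowers the barrier in 48 of them, leaves it about the same in 35 and raises it in 17; this step is among the 48 with the lower barrier; in SMD acetonitrile leaves this step's barrier about the same.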